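I start with the groups on the reacting atoms in `c1ccc([C:6]#[N+:4][CH2-:3])cc1.C[C:9]#[C:2]C=O>>C[C:9]1=[C:2](C=O)[C:6](c2ccccc2)=[N:4][CH2:3]1`. C6 carries the phenyl group and is bonded to N4. N4 is bonded to C3, a methylene end. In the other partner, C2 carries the aldehyde group and C9 carries a methyl group. C2-C9 is drawn triple on the left and double on the right. Two bonds form: C6-C2 and C3-C9. The product has a five-membered ring. I take that as settled. The step drawn here, read from left to right, is a 1,3-dipolar cycloaddition of a nitrile ylide to an alkyne.

What height should I look for? The forecaster pictured a high-energy dipole meeting an alkyne conjugated to the aldehyde. It reasoned that two strong new bonds would be built and an unstable dipole consumed. It thought the alkyne would only go from a triple to a double bond. It expected a low barrier from this. The same reasoning should give a very negative reaction energy. The forecaster argued that the product would gain a conjugated aldehyde in the ring and a carbon-nitrogen double bond.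

Now I need an actual energy. Here the level is ωB97M-V/def2-TZVP//B3LYP-D3(BJ)/def2-SVP in the gas phase, energies are told in electronic energy and a barrier is measured from the separated molecules, save where something else is named. The calculation gives me a barrier of 3.0 kcal/mol above the separated molecules, in electronic energy at ωB97M-V/def2-TZVP//B3LYP-D3(BJ)/def2-SVP in the gas phase as my baseline. The blind forecast of 6.0 kcal/mol for the barrier in electronic energy above the separated molecules at ωB97M-V/def2-TZVP//B3LYP-D3(BJ)/def2-SVP in the gas phase proved 3.0 kcal/mol too high.

Next I change the kind of energy, one term at a time. Zero-point energy comes in, and I read a barrier of 4.6 kcal/mol above the separated molecules, in electronic energy with zero-point energy at ωB97M-V/def2-TZVP//B3LYP-D3(BJ)/def2-SVP in the gas phase. The enthalpy of activation is the difference in heat content between the saddle point and the starting molecules at constant pressure. That quantity comes to a barrier of 3.9 kcal/mol above the separated molecules, in enthalpy at ωB97M-V/def2-TZVP//B3LYP-D3(BJ)/def2-SVP in the gas phase. Free energy is my next stop, and there I find a barrier of 18.2 kcal/mol above the separated molecules, in free energy (harmonic, 1 atm) at ωB97M-V/def2-TZVP//B3LYP-D3(BJ)/def2-SVP in the gas phase. The low modes get their own treatment, which brings a barrier of 18.2 kcal/mol above the separated molecules, in free energy (low modes after Grimme, 1 atm) at ωB97M-V/def2-TZVP//B3LYP-D3(BJ)/def2-SVP in the gas phase. I keep that treatment, change the standard state and arrive at a barrier of 16.3 kcal/mol above the separated molecules, in free energy (low modes after Grimme, 1 M) at ωB97M-V/def2-TZVP//B3LYP-D3(BJ)/def2-SVP in the gas phase.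

Now the zero. So far I have counted from the separated molecules. The two partners also form a complex at the reactant end of the path. That zero carries a barrier of 7.3 kcal/mol above the complex of the two partners, in electronic energy at ωB97M-V/def2-TZVP//B3LYP-D3(BJ)/def2-SVP in the gas phase. In free energy, the same zero carries a barrier of 9.1 kcal/mol above the complex of the two partners, in free energy (low modes after Grimme, 1 M) at ωB97M-V/def2-TZVP//B3LYP-D3(BJ)/def2-SVP in the gas phase.

Where does the step lead? The path ends at a reaction energy of -89.7 kcal/mol between the minima at the two ends of the path, in electronic energy at ωB97M-V/def2-TZVP//B3LYP-D3(BJ)/def2-SVP in the gas phase. A second level gives a reaction energy of -84.7 kcal/mol between the minima at the two ends of the path, in electronic energy at B3LYP-D3(BJ)/def2-SVP in the gas phase. The relaxed molecules give a reaction energy of -96.9 kcal/mol between the separate, relaxed molecules of the two sides, in electronic energy at ωB97M-V/def2-TZVP//B3LYP-D3(BJ)/def2-SVP in the gas phase. The blind forecast of -66.0 kcal/mol for the reaction energy in electronic energy between the separate, relaxed molecules of the two sides at ωB97M-V/def2-TZVP//B3LYP-D3(BJ)/def2-SVP in the gas phase proved 30.9 kcal/mol too high.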